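Take nothing on trust and begin with what is drawn. The reactant `[CH3:9][CH2:6][NH:7][C:5](=O)[OH:4]` has a carbon, C5, that carries a doubly bonded oxygen, the hydroxyl oxygen O4 with its hydrogen H4, and the nitrogen N7. On N7 sits an ethyl group: the methylene carbon C6 is bonded to the nitrogen, and the methyl carbon C9 stands at the end of the chain. The step as drawn is `O=[C:5]([OH:4])[NH:7][CH2:6][CH3:9]>>[NH:7]=[CH2:6].[CH4:9].O=[C:5]=[O:4]`.

What has to change for the right side to come out of the left? Read atom by atom, C9-H4 forms, while O4-H4, N7-C5 and C6-C9 break. C5-O4 rises to a double bond, and C6-N7 rises to a double bond. One molecule gives three.

All of this belongs to one step with one saddle point, where the reacting atoms form a ring of six atoms. That saddle point and the minima on both sides were optimised at B3LYP-D3(BJ)/def2-SVP; every other level here is a single point on those geometries. How high is the saddle point? And how much does the answer depend on the level used to take the energy of those same geometries? The drawing stops here, and the terms of any number have to be stated.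

Here they are: barriers are counted from the minimum at the reactant end of the path; unless something else is named they are given in electronic energy, in the gas phase, at B3LYP-D3(BJ)/def2-SVP.

What happens to the barrier at B3LYP/def2-SVP? Going from B3LYP-D3(BJ)/def2-SVP to B3LYP/def2-SVP//B3LYP-D3(BJ)/def2-SVP, in electronic energy in the gas phase, moves the barrier, counted from the minimum at the reactant end of the path, by 0.6 kcal/mol, which counts as about the same. And at ωB97M-V/def2-TZVP? Going from B3LYP-D3(BJ)/def2-SVP to ωB97M-V/def2-TZVP//B3LYP-D3(BJ)/def2-SVP, in electronic energy in the gas phase, raises the barrier, counted from the minimum at the reactant end of the path, by 3.6 kcal/mol.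

Shifts alone leave the height itself open, and a careful reader asks for the values. On the geometries optimised at B3LYP-D3(BJ)/def2-SVP, the saddle point's and those of the minima on both sides, the barrier in electronic energy above the minimum at the reactant end of the path in the gas phase comes to 64.5 kcal/mol at B3LYP-D3(BJ)/def2-SVP, 65.0 kcal/mol at B3LYP/def2-SVP and 68.0 kcal/mol at ωB97M-V/def2-TZVP.

One question remains: what separates the two ends of the path? The calculation gives a reaction energy of 14.4 kcal/mol in electronic energy between the minima at the two ends of the path at B3LYP-D3(BJ)/def2-SVP in the gas phase. Beside it stands a reaction energy of 12.5 kcal/mol in electronic energy between the minima at the two ends of the path at B3LYP/def2-SVP//B3LYP-D3(BJ)/def2-SVP in the gas phase. The third number is a reaction energy of 13.2 kcal/mol in electronic energy between the minima at the two ends of the path at ωB97M-V/def2-TZVP//B3LYP-D3(BJ)/def2-SVP in the gas phase.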